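Let us begin with what the drawing gives us. The step on the board is `[CH:2]#[N+:1][NH-:9].C1CC1[C:5](C1CC1)=[O:3]>>C1CC1[C:5]1(C2CC2)[NH:9][N:1]=[CH:2][O:3]1` On the left stand two partners. The partner `[CH:2]#[N+:1][NH-:9]` is a chain of three heavy atoms: C2, N1 and N9. C2 carries one hydrogen and is drawn with a triple bond to N1. N1 stands between C2 and N9 and bears the formal positive charge. N9, at the other end of the chain, carries one hydrogen and the formal negative charge. The partner `[O:3]=[C:5](C1CC1)C1CC1` carries a carbonyl group: C5 is double-bonded to O3, and its other two positions are taken by cyclopropyl groups, each a ring of three carbons.

The step drawn here, read from left to right, is a 1,3-dipolar cycloaddition of a nitrile imine to a carbonyl group.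

Reading across the arrow, two bonds form: C2-O3 and N9-C5. O3-C5 drops to a single bond. C2-N1 is drawn triple on the left and double on the right. The product `[CH:2]1=[N:1][NH:9][C:5](C2CC2)(C2CC2)[O:3]1` has a ring of five atoms, C5, N9, N1, C2 and O3. Both cyclopropyl groups stay on C5, which now carries four single bonds. C2 and N9 each keep their hydrogen, and the formal charges of the left side are gone from the right side.

The drawing leaves open what the energy and the two new bonds do between those two ends. For that we turn to the calculation, and we fix its terms. The level is B3LYP-D3(BJ)/def2-SVP in the gas phase, the energies are given in electronic energy and a barrier is counted from the complex of the two partners, unless something else is named. Bond orders are Wiberg bond orders in the IAO basis.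

Where does the transition state lie? 41% of the stretch of the path in which the bonds change lies before the transition state. Our eyes go to C2-O3 and N9-C5 there: at 41% of the stretch of the path in which the bonds change, the electronic energy at B3LYP-D3(BJ)/def2-SVP in the gas phase is 16.3 kcal/mol above the complex of the two partners, with C2-O3 at 2.00 Å (bond order 0.31), N9-C5 at 2.20 Å (0.29).

How high is the barrier? The calculation finds a barrier that comes to 16.3 kcal/mol above the complex of the two partners, in electronic energy at B3LYP-D3(BJ)/def2-SVP in the gas phase. Right beside it stands a barrier that comes to 16.9 kcal/mol above the complex of the two partners, in electronic energy at ωB97M-V/def2-TZVP//B3LYP-D3(BJ)/def2-SVP in the gas phase.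

And how far have the two forming bonds come at the transition state? At the transition state the two forming bonds stand, on average, at 30% of their change in bond order; under 40% counts as early and over 60% as late, so it is early; the per cent of the stretch measures something else, the place on the way. Along the path the bonds change in one stage.

We now move along the path and stay with C2-O3 and N9-C5: at 96% of the stretch of the path in which the bonds change, the electronic energy at B3LYP-D3(BJ)/def2-SVP in the gas phase is 26.3 kcal/mol below the complex of the two partners, with C2-O3 at 1.41 Å (bond order 0.99), N9-C5 at 1.66 Å (0.86).

From the point at 96% of that stretch the energy has 8.7 kcal/mol yet to fall to the minimum at the product end of the path. Over the step as a whole the calculation gives a reaction energy that comes to -35.0 kcal/mol between the minima at the two ends of the path, in electronic energy at B3LYP-D3(BJ)/def2-SVP in the gas phase.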